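What could the forecaster see, and what not? It saw the structures, the bonds that change and the question asked; it saw no number of the calculation. The step as drawn is `CCOC(=O)[C@@H]1[C@@H](C)[C@@H:5]2[CH:2]=[N:7][C@H:1]1[N:9]=[N:8]2>>CCOC(=O)[C@@H]1[C@@H](C)[CH:5]=[CH:2][N:7]=[CH:1]1.[N:8]#[N:9]`. The step drawn here, read from left to right, is a retro-Diels-Alder loss of dinitrogen from the bridged adduct of an azine and an alkene or allene.

What can be read off the drawing? The reactant is a bicycle. It holds a six-membered ring with a methyl group and an ester group on neighbouring carbons. A bridge of N8 and N9 spans this ring and joins C5 to C1. C2 and N7 share a double bond, and so do N8 and N9. Two bonds break, C5-N8 and N9-C1. In the product ring C5-C2 rises to a double bond, C1-N7 rises to a double bond and N7-C2 drops to a single bond. N8-N9 rises to a triple bond in the departing molecule.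

The drawing holds no lengths and no energies. The forecaster reasoned that a very stable molecule departs and the bicycle opens, so the driving force should be large. A fragmentation with that driving force should have an early transition state, one that still looks like the reactant. The forecaster expected the two breaking bonds to be stretched there and far from gone. The forecaster reasoned that the imine nitrogen N7 should help C1 release its nitrogen, and that C5 should get less assistance. It expected N9-C1 to be the shorter of the two at the transition state, with C5-N8 somewhat longer. The forecaster reasoned that gentle heating should suffice for such a loss of nitrogen, and it inferred a figure for the barrier from that.

What has to be known first is how far each bond has stretched at the saddle point. Take the bond on the methyl side. The calculation has a C5-N8 distance of 1.51 Å at the reactant end of the path and a C5-N8 distance of 1.87 Å at the transition state. The forecast of 2.12 Å for C5-N8 turned out 0.25 Å too long. The other bond needs the same check. The optimised structures show an N9-C1 distance of 1.50 Å at the reactant end of the path and an N9-C1 distance of 1.80 Å at the transition state. The forecast of 2.04 Å for N9-C1 turned out 0.24 Å too long.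

Lengths say nothing on energy, and two energies are still missing: how far apart the ends of the path lie, and how high the pass between them is. The level is ωB97X-D/def2-TZVP//B3LYP-D3(BJ)/def2-SVP in the gas phase, the energies are given in electronic energy and a barrier is counted from the minimum at the reactant end of the path, unless something else is named. The step has a reaction energy of -34.3 kcal/mol in electronic energy between the minima at the two ends of the path at ωB97X-D/def2-TZVP//B3LYP-D3(BJ)/def2-SVP in the gas phase. For the pass, the calculation gives a barrier that comes to 12.0 kcal/mol in electronic energy above the minimum at the reactant end of the path at ωB97X-D/def2-TZVP//B3LYP-D3(BJ)/def2-SVP in the gas phase. The blind forecast of 24.0 kcal/mol for the barrier in electronic energy above the minimum at the reactant end of the path at ωB97X-D/def2-TZVP//B3LYP-D3(BJ)/def2-SVP in the gas phase turned out 12.0 kcal/mol too high.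

Is there a resting point anywhere between the two ends? The path has a single stage.

What happens at the saddle point itself? Distances give one measure of it and bond orders another, and the second needs a convention. Here the bond orders are of Wiberg's kind, in the IAO basis and the charges are IAO charges, at B3LYP-D3(BJ)/def2-SVP. Do the two breaking bonds still carry weight at that point? The bond order of C5-N8 at the transition state, 0.55, and that of N9-C1, 0.58, are about the same. The pair shows a synchronicity of 0.96 at the transition state.

And the departing molecule, how much of its final bond is there already? The saddle point has an N8-N9 bond order of 2.34 at the transition state. What of the ring that stays behind? Its three changing bonds show a C5-C2 bond order of 1.26, a C1-N7 bond order of 1.28 and an N7-C2 bond order of 1.57.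

Does charge pile up on the departing nitrogens? The first of them has a charge of -0.10 e on N8 at the reactant end of the path and a charge of -0.06 e on N8 at the transition state. Its partner has a charge of -0.11 e on N9 at the reactant end of the path and a charge of -0.07 e on N9 at the transition state.

One question remains: how far along is the whole change at the saddle point? At the transition state, C5-N8 and N9-C1 are about equally far along. In figures, C5-N8 has covered 41% of the way to its product bond order at the transition state, and N9-C1 has covered 38% of the way to its product bond order. On average the two breaking bonds stand at 40% of their change in bond order. The blind forecast that the transition state would be early holds: the transition state is early.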